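The forecaster could see the two drawn molecules, the product, the list of bonds that change, and the statement that the reacting atoms close a ring of six at an exo transition state. It could see no energy, no distance and no bond order from any calculation.

What do the structures themselves say? To name the molecules, partner A is `N#C[C:7]1=[CH:2]CC[CH:1]=[CH:9]1`, which bears C1, C2, C7 and C9, and partner B is `[CH2:3]=[CH:6]C#N`, which bears C3 and C6. In partner A a six-membered ring holds two double bonds, and a cyano group stands on C7, which is joined to C2 and to C9. In partner B a cyano group stands on C6, and C3 is a methylene end. The product is bicyclic. C2-C6 forms and C1-C3 forms. C2-C7, C9-C1 and C6-C3 each drop to a single bond, while C7-C9 rises to a double bond.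

How high would the barrier be? The forecaster reasoned that a cyano group on C7 would draw electron density out of the four-carbon unit of partner A. It reasoned that two partners that both carry such a group should make a mismatched pair. The barrier was therefore expected to lie above that of a plain cyclic diene with the same alkene.

How long would the two new bonds be at the saddle point? The forecaster thought that C3 would be the reactive end of partner B, and that the bond to it would be the shorter of the two. The bond from C6 to C2 was expected to stay longer, since the forecaster argued that the polarization of partner A would work against bonding next to C7.

Where on the path would the saddle point lie? The forecaster pictured one bond advanced and the other at its start, with the ring carbons only partly pyramidalized. It concluded that the transition state should be central.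

Geometry comes before energy. In the optimised saddle point one finds C1-C3 measuring 2.16 Å at the transition state. The forecast of 2.15 Å for C1-C3 is 0.01 Å shorter than the calculated value and counts as a hit. The other contact appears as C2-C6 measuring 2.40 Å. For this second distance, the forecast of 2.45 Å for C2-C6 is 0.05 Å longer than the calculated value and counts as a hit. Once the ring has closed, the path ends with C2-C6 measuring 1.56 Å at the product end of the path and C1-C3 measuring 1.55 Å.

What does the climb cost? A convention is needed here: what follows is electronic energy at ωB97M-V/def2-TZVP on geometries from B3LYP-D3(BJ)/def2-SVP in the gas phase wherever nothing else is named, with each barrier counted from the separated molecules. The calculation finds a barrier in electronic energy above the separated molecules at ωB97M-V/def2-TZVP//B3LYP-D3(BJ)/def2-SVP in the gas phase that comes to 18.7 kcal/mol. On the height, then, the blind forecast of 25.0 kcal/mol for the barrier in electronic energy above the separated molecules at ωB97M-V/def2-TZVP//B3LYP-D3(BJ)/def2-SVP in the gas phase lies 6.3 kcal/mol over the calculated value. The whole step comes with a -39.9 kcal/mol reaction energy in electronic energy between the separate, relaxed molecules of the two sides at ωB97M-V/def2-TZVP//B3LYP-D3(BJ)/def2-SVP in the gas phase.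

How far have the bonds come when the top is reached? A word on terms: by bond order is meant the Wiberg bond order in the IAO basis, by charge the IAO charge, at B3LYP-D3(BJ)/def2-SVP. Counted bond by bond, C1-C3 has covered 40% of the way to its product bond order at the transition state, and C2-C6 has covered 29% of the way to its product bond order. On average the two forming bonds stand at 35% of their change in bond order. The bonds of the old double-bond pattern stand as C2-C7 with a bond order of 1.43, C9-C1 with a bond order of 1.46 and C6-C3 with a bond order of 1.45. The link between them appears as C7-C9 with a bond order of 1.30. As to the place of the saddle point on the path, the blind forecast that the transition state would be central does not hold: this is an early transition state.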